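What has to happen to the bonds in `C[S@:1](=[O:9])[C:7](C)(C)[CH2:5]c1cccnc1>>C[S:1][OH:9].C[C:7](C)=[CH:5]c1cccnc1`, and what becomes of its barrier?

Start with the bonds to be made and broken: H5-O9 forms, H5-C5 breaks and C7-S1 breaks. The step drawn here, read from left to right, is a sulfoxide syn elimination. The reactant is a single molecule, and its sulfur atom, S1, is a stereocentre as drawn. S1 carries a methyl group, the oxygen O9 through a double bond, and the carbon C7. Beside S1, C7 bears two methyl groups and C5. C5 is a methylene carbon with two hydrogens, one of them H5, and it also carries a pyridine ring, joined through the ring carbon meta to the nitrogen. Read along the bonds, O9, S1, C7, C5 and H5 make a chain of five atoms, with O9 and H5 at its two ends. No atom carries a formal charge in the structures as drawn. Two molecules result. One is a sulfenic acid, in which S1 holds O9 by a single bond and O9 bears the former H5. The other is an alkene: C5-C7 rises to a double bond, and C5 now bears one hydrogen.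

B3LYP-D3(BJ)/def2-SVP for energies, geometries and harmonic frequencies alike, an ideal gas at 298.15 K and 1 atm; in this class one molecule passes through the saddle point, and barriers count from the reactant at its lowest located minimum. To the electronic barrier are added the changes in zero-point energy and thermal enthalpy and the entropy term, which is minus the temperature times the change in entropy. On this step a correction of -4.5 kcal/mol links the electronic barrier, 21.6 kcal/mol, to the barrier in free energy, 17.1 kcal/mol. One molecule keeps its translation and nearly all its rotation: the entropy term alone comes to -0.5 kcal/mol. Over 127 counted steps of the class: a median correction of -4.1 kcal/mol, -5.0 kcal/mol to -3.4 kcal/mol for four in five; this step's correction lies inside that range. Take 4.1 kcal/mol off a further step's electronic barrier to estimate its barrier in free energy; of the class's counted steps at least four in five lay within the margin, 0.9 kcal/mol. Here: 21.6 kcal/mol less 4.1 kcal/mol leaves 17.5 kcal/mol, against 17.1 kcal/mol computed: 0.4 kcal/mol apart, inside the margin. B3LYP-D3(BJ)/def2-SVP puts this step's electronic barrier too low: on the same geometries ωB97M-V/def2-TZVP gives 34.3 kcal/mol.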